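What does this step do to its atoms, and what should I make of its barrier?

Start with the groups around the reacting atoms in the reaction as drawn: `C[N:1](C)[O:9][CH2:6]O>>C[N+:1](C)([O-:9])[CH2:6]O`. A carbon-nitrogen bond forms and a carbon-oxygen bond breaks: this pattern the step shares with the other members of its class, steps that start from one molecule, all from two public data sets, all recomputed at one level. The sorting looks at the changing bonds and at which of them share an atom, at nothing beyond in the molecule; the members hold up to 10 non-hydrogen atoms.

Now to this molecule. The reactant is an open chain, and its reacting atoms are N1, O9 and C6, linked in that sequence. N1 is a neutral nitrogen that carries two methyl groups, and its third bond goes to O9. O9 is a neutral oxygen with two single bonds, one to N1 and one to C6. C6 is a methylene carbon with two hydrogens, and it also carries a hydroxyl group. In the reactant C6 stands two bonds away from N1, with O9 between them. In this step C6-O9 breaks and C6-N1 forms, and the hydroxymethyl group passes from oxygen to nitrogen. In the product N1 bears the hydroxymethyl group and a formal positive charge, and O9, now bonded to N1 alone, bears a formal negative charge.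

B3LYP-D3(BJ)/def2-SVP, gas phase, for energies, geometries and harmonic frequencies alike; in this class one molecule passes through the saddle point, and both barriers count from the minimum at the reactant end of the path. A barrier with zero-point energy is the electronic barrier plus the change in the energy that vibrations retain at absolute zero. In electronic energy the barrier is 69.8 kcal/mol, with zero-point energy 68.0 kcal/mol: this step's correction comes to -1.8 kcal/mol. Counted over 111 of the class's steps, the correction has a median of -1.9 kcal/mol; the middle four fifths reach from -2.2 kcal/mol to -1.4 kcal/mol; the step told here lies inside that range. For a further step of the class: its electronic barrier less 1.9 kcal/mol, margin 0.5 kcal/mol: enough in at least four of five counted steps. Here: 69.8 kcal/mol less 1.9 kcal/mol leaves 67.9 kcal/mol, against 68.0 kcal/mol computed: 0.1 kcal/mol apart, inside the margin.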